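`O=[S@:7]1[CH2:1][CH:6]=[CH:4][C@H:5](c2ccc(Br)cc2)[O:2]1`

Six atoms make up the ring in which every bond of this reaction changes. Reading round it from sulfur, S7 is bound to C1, a methylene carbon. C1 is bound to C6, C6 carries a double bond to C4, and C4 is bound to C5. C5 holds one hydrogen and an aryl group and is bound to O2, and O2 closes the ring back to S7. S7 also bears a second oxygen outside the ring.

What happens to this ring? The 4-bromophenyl member, `O=[S@]1CC=C[C@H](c2ccc(Br)cc2)O1`, serves as the example, and `O=[S@:7]1[CH2:1][CH:6]=[CH:4][C@H:5](c2ccc(Br)cc2)[O:2]1>>O=[S:7]=[O:2].Brc1ccc(/[CH:5]=[CH:4]\[CH:6]=[CH2:1])cc1` is its reaction. Two bonds break, C1-S7 and C5-O2, and the ring comes apart into two molecules, `O=[S:7]=[O:2]` and the diene `[CH2:1]=[CH:6]/[CH:4]=[CH:5]\c1ccc(Br)cc1`. C1-C6, C4-C5 and O2-S7 each rise to a double bond, and C6-C4 drops to a single bond. At the transition state the reacting atoms form a ring of six atoms. In the drawn diene, the double bond C4-C5 is attached directly to the aryl ring, and C1 has become a methylene end.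

What differs from member to member? Only the aryl group on C5 differs. C5 is one end of the breaking bond C5-O2, and the aryl ring is attached directly to that carbon. The members therefore sort by where the substituent stands on the aryl ring relative to C5. The 2-methoxyphenyl member, `COc1ccccc1[C@H]1C=CC[S@](=O)O1`, stands alone with its group at the ortho position. The 3-nitrophenyl member, `O=[N+]([O-])c1cccc([C@H]2C=CC[S@](=O)O2)c1`, and the 3-methoxyphenyl member, `COc1cccc([C@H]2C=CC[S@](=O)O2)c1`, carry theirs at a meta position. The 4-bromophenyl member shares the para position with the 4-(methoxycarbonyl)phenyl member, `COC(=O)c1ccc([C@@H]2C=CC[S@@](=O)O2)cc1`, and the 4-acetylphenyl member, `CC(=O)c1ccc([C@@H]2C=CC[S@@](=O)O2)cc1`.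

Three questions are open. How high is the barrier in each member, does the place of the group on the aryl ring change it, and which other quantity moves along with it from member to member?

The barriers need a convention: unless something else is named, an energy here is an electronic energy at ωB97M-V/def2-TZVP on geometries from B3LYP-D3(BJ)/def2-SVP in the gas phase, and a barrier is counted from the reactant at its lowest located minimum. For the pair with the group at the ortho and at a para position, the barrier in electronic energy above the reactant at its lowest located minimum at ωB97M-V/def2-TZVP//B3LYP-D3(BJ)/def2-SVP in the gas phase for the 2-methoxyphenyl member, 27.1 kcal/mol, is higher than that for the 4-bromophenyl member, 25.9 kcal/mol. For a meta and a para member, with a nitro and an ester group, the barrier in electronic energy above the reactant at its lowest located minimum at ωB97M-V/def2-TZVP//B3LYP-D3(BJ)/def2-SVP in the gas phase for the 3-nitrophenyl member, 26.3 kcal/mol, and that for the 4-(methoxycarbonyl)phenyl member, 26.0 kcal/mol, are about the same. The remaining meta and para members make the third pair, and for them the barrier in electronic energy above the reactant at its lowest located minimum at ωB97M-V/def2-TZVP//B3LYP-D3(BJ)/def2-SVP in the gas phase for the 3-methoxyphenyl member, 25.6 kcal/mol, and that for the 4-acetylphenyl member, 26.0 kcal/mol, are about the same. Over all six members the calculation finds a range of 1.5 kcal/mol between the lowest and the highest value of the barrier in electronic energy above the reactant at its lowest located minimum at ωB97M-V/def2-TZVP//B3LYP-D3(BJ)/def2-SVP in the gas phase in the series. Beside it stands a range of 1.9 kcal/mol between the lowest and the highest value of the barrier in electronic energy above the reactant at its lowest located minimum at B3LYP-D3(BJ)/def2-SVP in the gas phase in the series.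

Which quantity comes next? The energy of the whole change is the plainest one to ask about, from the closed ring to the two separate molecules. In the calculation, in rising order of the reaction energy in electronic energy between the separate, relaxed molecules of the two sides at ωB97M-V/def2-TZVP//B3LYP-D3(BJ)/def2-SVP in the gas phase: the 2-methoxyphenyl member, 7.8 kcal/mol, and the 3-nitrophenyl member, 8.3 kcal/mol, and the 4-(methoxycarbonyl)phenyl member, 8.3 kcal/mol, and the 4-acetylphenyl member, 8.4 kcal/mol, and the 4-bromophenyl member, 8.5 kcal/mol, and the 3-methoxyphenyl member, 8.7 kcal/mol, about the same.

How long is the breaking bond at the sulfur end? The optimised structures answer for C1-S7: in rising order of the length of C1-S7 at the transition state: the 2-methoxyphenyl member, 2.16 Å; the 3-methoxyphenyl member, 2.22 Å, and the 4-acetylphenyl member, 2.22 Å, and the 3-nitrophenyl member, 2.23 Å, and the 4-(methoxycarbonyl)phenyl member, 2.23 Å, and the 4-bromophenyl member, 2.23 Å, about the same.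

Two further measures need a convention of their own: the bond orders are of Wiberg's kind, in the IAO basis and the charges are IAO charges, at B3LYP-D3(BJ)/def2-SVP. How far has C1-S7 come, counted by its bond order? Here, in rising order of the share of its change in bond order that C1-S7 has made at the transition state: the 2-methoxyphenyl member, 43%; the 3-methoxyphenyl member, 50%, and the 4-(methoxycarbonyl)phenyl member, 50%, and the 4-acetylphenyl member, 50%, and the 3-nitrophenyl member, 51%, and the 4-bromophenyl member, 51%, about the same.

And the other breaking bond, in the member with the ortho group? C5-O2 stands at 60% of its change in bond order at the transition state of the 2-methoxyphenyl member, and at the transition state of the 2-methoxyphenyl member, C1-S7 is less advanced than C5-O2. For comparison, C5-O2 stands at 62% of its change in bond order at the transition state of the 4-bromophenyl member.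

Where does the saddle point stand along the path as a whole? Across the series, the transition state is central in all six members.

What charges sit at the two ends of C1-S7 in the pair compared at the start? The computed structure of the member with the ortho group has a charge of -0.36 e on C1 at the transition state of the 2-methoxyphenyl member and a charge of 1.28 e on S7. Its para partner has a charge of -0.35 e on C1 at the transition state of the 4-bromophenyl member and a charge of 1.28 e on S7.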